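I start with the drawing: `N#C[C:3]1=[CH:8]CC[CH:6]=[CH:2]1.CN(C)C(=O)[C:4]#[CH:5]>>CN(C)C(=O)[C:4]1=[CH:5][C@H:8]2CC[C@@H:6]1[CH:2]=[C:3]2C#N`. The cyano group sits on C3, an inner carbon of the diene. C8 and C6 are the two ends of that diene, and each carries one hydrogen. Both double bonds of the diene lie in one six-membered ring. Two methylene groups link C8 and C6. On the alkyne, the dimethylamide group sits on C4, and C5 carries a hydrogen.

Now the bonds. C8-C5 forms. C6-C4 forms. C3-C2 rises to a double bond. C8-C3 drops to a single bond. C2-C6 drops to a single bond. In the product, a double bond joins C4 and C5.

The step drawn here, read from left to right, is a Diels-Alder reaction with an alkyne as the dienophile. Turning an acyl group about its bond to the alkyne carbon can give more than one saddle point, and this record holds one, so its barrier is not shown to be the lowest; a check of eight reactions of amide, aldehyde, trifluoromethyl ketone and diester alkynes (b3lyp-d3bj with def2-svp, up to five starts each) found two to four, the two lowest about the same in height on six, close on two.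

I have no numbers yet, so I take a forecaster's reasoning from the structures. The forecaster reasoned that the amide would make the alkyne a good acceptor. It reasoned that the cyano group would make the diene a poorer donor. The forecaster judged the pairing somewhat mismatched. It expected a barrier noticeably above that of a matched pair. The forecaster thought that the locked ring diene would help. It expected the linear alkyne to be easy to distort. On the energy of the whole step, the forecaster reasoned that two pi bonds would be traded for two sigma bonds. It expected the amide and the cyano group to stay conjugated with their double bonds. The forecaster concluded that the step should run downhill.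

Now I need an energy, and I fix the convention: unless the sentence names something else, read every energy as electronic energy at ωB97M-V/def2-TZVP on geometries from B3LYP-D3(BJ)/def2-SVP in the gas phase and every barrier as measured from the separated molecules. The calculation finds a 16.8 kcal/mol barrier in electronic energy above the separated molecules at ωB97M-V/def2-TZVP//B3LYP-D3(BJ)/def2-SVP in the gas phase. The blind forecast of 24.0 kcal/mol for the barrier in electronic energy above the separated molecules at ωB97M-V/def2-TZVP//B3LYP-D3(BJ)/def2-SVP in the gas phase was 7.2 kcal/mol too high.

Where does the count start? The separated molecules are one zero. The complex of the two partners is another. That second zero carries a 25.9 kcal/mol barrier in electronic energy above the complex of the two partners at ωB97M-V/def2-TZVP//B3LYP-D3(BJ)/def2-SVP in the gas phase. I check the gap between the two zeros on the geometry's own footing. Counted from the complex of the two partners the barrier in electronic energy at B3LYP-D3(BJ)/def2-SVP in the gas phase is 12.0 kcal/mol higher than counted from the separated molecules. Keep basis-set superposition in mind: with a double-zeta basis, partners that sit close use each other's basis functions, so the complex and the saddle point both come out a few kcal/mol too low relative to the separated molecules.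

Now I hold the structures still and change only the method. Keeping the structures of the saddle point and of the minima on both sides as B3LYP-D3(BJ)/def2-SVP gave them, the barrier in electronic energy above the separated molecules in the gas phase is 9.3 kcal/mol at B3LYP-D3(BJ)/def2-SVP, 19.1 kcal/mol at B3LYP/6-31G(d), 18.0 kcal/mol at ωB97X-D/def2-TZVP and 16.8 kcal/mol at ωB97M-V/def2-TZVP. I take the shifts one at a time. In electronic energy in the gas phase, the change from B3LYP-D3(BJ)/def2-SVP to B3LYP/6-31G(d)//B3LYP-D3(BJ)/def2-SVP raises the barrier, counted from the separated molecules, by 9.8 kcal/mol. Next, in electronic energy in the gas phase, the change from B3LYP-D3(BJ)/def2-SVP to ωB97X-D/def2-TZVP//B3LYP-D3(BJ)/def2-SVP raises the barrier, counted from the separated molecules, by 8.7 kcal/mol.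

Last come the continuum media, four settings in all. The barrier, counted from the separated molecules, moves by 1.0 kcal/mol on the way from the gas phase into a conductor-like polarizable continuum model of toluene, at B3LYP-D3(BJ)/def2-SVP, in electronic energy: the two values count as about the same. Next, the barrier, counted from the separated molecules, rises by 1.7 kcal/mol on the way from the gas phase into the SMD (solvation model based on density) continuum model of toluene, at B3LYP-D3(BJ)/def2-SVP, in electronic energy. Then the barrier, counted from the separated molecules, rises by 1.8 kcal/mol on the way from the gas phase into a conductor-like polarizable continuum model of acetonitrile, at B3LYP-D3(BJ)/def2-SVP, in electronic energy. Finally, the barrier, counted from the separated molecules, rises by 2.0 kcal/mol on the way from the gas phase into the SMD (solvation model based on density) continuum model of acetonitrile, at B3LYP-D3(BJ)/def2-SVP, in electronic energy.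

Where does the step lead? I note a -44.2 kcal/mol reaction energy in electronic energy between the minima at the two ends of the path at B3LYP-D3(BJ)/def2-SVP in the gas phase. I record a -45.8 kcal/mol reaction energy in electronic energy between the minima at the two ends of the path at ωB97M-V/def2-TZVP//B3LYP-D3(BJ)/def2-SVP in the gas phase. I count a -55.0 kcal/mol reaction energy in electronic energy between the separate, relaxed molecules of the two sides at ωB97M-V/def2-TZVP//B3LYP-D3(BJ)/def2-SVP in the gas phase. The blind forecast of -42.0 kcal/mol for the reaction energy in electronic energy between the separate, relaxed molecules of the two sides at ωB97M-V/def2-TZVP//B3LYP-D3(BJ)/def2-SVP in the gas phase was 13.0 kcal/mol too high.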